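`CO[C:3]1=[CH:1][C@@H:7](c2cccnc2)[C:8]1=O`

C8-C7 is the bond that has to break in `CO[C:3]1=[CH:1][C@@H:7](c2cccnc2)[C:8]1=O>>CO[C:3](/[CH:1]=[CH:7]/c1cccnc1)=[C:8]=O`.

As drawn, from left to right, this step is an electrocyclic ring opening of a cyclobutenone to a vinylketene.

What does the reactant carry at its reacting atoms? Its four-membered ring is made up of C3, C1, C7 and C8. C8 is the carbonyl carbon. C3 bears a methoxy group and is doubly bonded to C1, which bears one hydrogen. C7 is a stereocentre as drawn, with one hydrogen and a pyridyl group, whose point of attachment is separated from the ring nitrogen by one carbon.

Which other bonds change in the same step? C3-C1 drops to a single bond, while C1-C7 and C8-C3 each rise to a double bond.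

What is new in the product? `CO[C:3](=[C:8]=O)/[CH:1]=[CH:7]/c1cccnc1` is an open chain. C8 is now the ketene carbon, with two double bonds, one to its oxygen and one to C3. The new double bond C1-C7 is drawn trans.

Gas phase, electronic energies, barriers from the minimum at the reactant end of the path; the geometries come from B3LYP-D3(BJ)/def2-SVP.

The barrier of this step: 27.7 kcal/mol at M06-2X/def2-TZVP; 29.1 kcal/mol at ωB97M-V/def2-TZVP; the move, +1.4 kcal/mol.

For that change the class's median is +0.9 kcal/mol over 96 steps computed alike; eight of ten lie between +0.6 kcal/mol and +1.5 kcal/mol; this step lies inside that span.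

What carries over to a next step computed alike is the barrier at M06-2X/def2-TZVP plus the class's median, with an allowance of 0.6 kcal/mol, as an estimate of the barrier at ωB97M-V/def2-TZVP: in the class itself that held for eight of ten or more of the steps.

This step's own two misses: 1.4 kcal/mol with nothing added, 0.5 kcal/mol with the median added (28.6 kcal/mol against 29.1 kcal/mol); the second is within the allowance.

This step is itself among the 96 steps counted.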